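Student: When `N[C:6](=[O:2])O` adds across one double bond of `C=[C:5]=[C:8](C)C`, in what order do the bonds of the new ring change, and how high is the climb?

Tutor: Begin with the ring of atoms in which the bonds change. It has four members: C5, C6, O2 and C8. With labels, the two starting molecules are `N[C:6](O)=[O:2]` and `C=[C:5]=[C:8](C)C`, and the product is `C=[C:5]1[C:6](N)(O)[O:2][C:8]1(C)C`. C6 is the carbon that carries the amino group, the hydroxyl group and the doubly bonded oxygen O2. C5 is the middle carbon of the cumulated system, and C8 is the end that carries the two methyl groups. The other end, a methylene group, stays doubly bonded to C5 in the product.

Now read off what must happen. C5-C6 forms. C8-O2 forms. C8-C5 drops to a single bond, and C6-O2 drops to a single bond as well. The product as drawn holds a ring of three carbons and one oxygen.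

That leaves three questions. Do the two new bonds change together or one after the other? Where on the path does the transition state lie? How high is the barrier?

Two conventions are needed for the walk along the path. For the bonds, bond orders are Wiberg bond orders in the IAO basis and charges are IAO charges. For the energies, energies are given in electronic energy at B3LYP-D3(BJ)/def2-SVP in the gas phase, unless something else is named, and a barrier is counted from the complex of the two partners.

Start at the reactant end and look at the two gaps that have to close, carbon to carbon and carbon to oxygen: at 4% of the stretch of the path in which the bonds change the electronic energy at B3LYP-D3(BJ)/def2-SVP in the gas phase is 33.7 kcal/mol above the complex of the two partners, with C5-C6 at 2.24 Å (bond order 0.10), C8-O2 at 2.68 Å (0.02).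

The next thing to look for is the top of the path. In the calculation, the transition state comes at 45% of the stretch of the path in which the bonds change. There both gaps are worth another look: at 45% of the stretch of the path in which the bonds change the electronic energy at B3LYP-D3(BJ)/def2-SVP in the gas phase is 61.6 kcal/mol above the complex of the two partners, with C5-C6 at 1.65 Å (bond order 0.72), C8-O2 at 2.43 Å (0.18).

This height is the barrier itself, and the path gives a 61.6 kcal/mol barrier in electronic energy above the complex of the two partners at B3LYP-D3(BJ)/def2-SVP in the gas phase. A second energy evaluation on the same geometries yields a 62.1 kcal/mol barrier in electronic energy above the complex of the two partners at ωB97M-V/def2-TZVP//B3LYP-D3(BJ)/def2-SVP in the gas phase.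

Then go on to the product end and look at the same two distances, and at the bond orders that go with them: at 99% of the stretch of the path in which the bonds change the electronic energy at B3LYP-D3(BJ)/def2-SVP in the gas phase is 29.0 kcal/mol above the complex of the two partners, with C5-C6 at 1.50 Å (bond order 0.94), C8-O2 at 1.70 Å (0.79).

What remains is your question of sequence, and the computed bond orders settle it: along the path C5-C6 changes before C8-O2.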